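`CO[C:7]([CH:3]=[CH2:6])=[CH2:8].COC(=O)[C:2](Cl)=[CH2:1]`

The methoxy group sits on C7, an inner carbon of the diene `CO[C:7]([CH:3]=[CH2:6])=[CH2:8]`, whose four-carbon chain runs C8, C7, C3, C6. C8 and C6 are its two methylene ends, and C3 carries a single hydrogen. The carbon bearing the methoxy group therefore stands directly next to the reacting end C8. In the other molecule, `COC(=O)[C:2](Cl)=[CH2:1]`, C2 bears a chlorine atom and a methyl ester group, and its double-bond partner C1 is a methylene end. Of the six reacting carbons, only C7 and C2 carry groups other than hydrogen.

The two molecules join at their ends, as the whole reaction shows: `CO[C:7]([CH:3]=[CH2:6])=[CH2:8].COC(=O)[C:2](Cl)=[CH2:1]>>COC(=O)[C@:2]1(Cl)[CH2:8][C:7](OC)=[CH:3][CH2:6][CH2:1]1`. The new bond C6-C1 forms between a methylene end of the diene and the methylene end of the alkene. The new bond C8-C2 forms between the other methylene end of the diene and the carbon that holds the chlorine atom and the ester group. In the same step, C7-C8 drops to a single bond, C6-C3 drops to a single bond, C1-C2 drops to a single bond, and C3-C7 rises to a double bond. The reacting atoms form a ring of six atoms at the transition state, on the endo path, with the diene s-cis.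

The product, `COC(=O)[C@:2]1(Cl)[CH2:8][C:7](OC)=[CH:3][CH2:6][CH2:1]1`, is a six-membered carbocycle, and its ring runs C2, C8, C7, C3, C6, C1. Its one ring double bond joins C7 and C3. The methoxy group stays on C7, now an alkene carbon of the ring. The chlorine atom and the ester group both stay on C2, a ring carbon that has no hydrogen and is a stereocentre as drawn. C8, a ring methylene group, lies between C2 and C7, and C6 and C1 are the two remaining ring methylene groups.

As drawn, this reaction is a Diels-Alder reaction; a card of that class is counted over 43 such reactions that we have computed ourselves, each with a path that joins its two ends; all of them are computed here along the path that puts the dienophile's carbonyl, cyano or nitro group endo (under the diene, towards its two inner carbons) and places the carbon that bears it 1,3 to the diene's substituted carbon on the new ring, and pair a 2-substituted open-chain diene with a 1,1-disubstituted alkene. Energies are electronic energies at ωB97M-V/def2-TZVP//B3LYP-D3(BJ)/def2-SVP in the gas phase; a barrier counts from the separated molecules. The card's median barrier is 16.9 kcal/mol, and eight of ten of its barriers lie between 14.4 kcal/mol and 19.2 kcal/mol. With each member left out in turn, the median of the others misses its barrier by 1.6 kcal/mol on the mean and comes within two kcal/mol for 63% of them. This reaction's own estimate, made without it, is 16.9 kcal/mol. The calculation gives a barrier of 18.9 kcal/mol. Against the card's middle eight tenths this barrier lies inside the span. The estimate came out 2.0 kcal/mol too low, a miss about as large as the card's mean error of 1.6 kcal/mol. At the saddle point, C6-C1 measures 1.98 Å to 2.11 Å in eight of ten of the card's reactions, 2.04 Å by the card's estimate and 2.09 Å in the calculation; C8-C2 measures 2.44 Å to 2.68 Å in eight of ten of the card's reactions, 2.56 Å by the card's estimate and 2.51 Å in the calculation. As judged by how far its bonds have changed, the saddle point is early.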